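We start with what sits on the reacting atoms in `C[C:9]1=[N+:7]([O-:2])CCC1.C[C:8](C=O)=[CH2:5]>>C[C@@:9]12CCC[N:7]1[O:2][C@:8](C)(C=O)[CH2:5]2`: C9 carries a methyl group and stands in a five-membered ring with N7, O2 hangs on N7, C8 carries a methyl group and a formyl group, and C5 is a bare methylene end.

The step drawn here, read from left to right, is a 1,3-dipolar cycloaddition of a nitrone to an alkene.

Two bonds form, C9-C5 and O2-C8. C9-N7 and C5-C8 each drop to a single bond. The saddle point we follow is endo, with the formyl group s-cis to the C5-C8 double bond.

We have a blind forecast to hand. The forecaster reasoned that the nitrone's filled orbital and the alkene partner's empty orbital would drive the step. It reasoned that two quaternary centres built in one step would raise the barrier. It reasoned that two strong new bonds in place of two pi bonds would make the step clearly downhill. The forecaster expected eclipsing in the new ring and lost conjugation at the aldehyde group to erode part of that gain.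

Before we write an energy on the board, unless the sentence names something else, read every energy as electronic energy at ωB97M-V/def2-TZVP on geometries from B3LYP-D3(BJ)/def2-SVP in the gas phase and every barrier as measured from the separated molecules. How high is the climb? The calculation arrives at a 9.4 kcal/mol barrier in electronic energy above the separated molecules at ωB97M-V/def2-TZVP//B3LYP-D3(BJ)/def2-SVP in the gas phase. On the height of this saddle point, the blind forecast of 17.5 kcal/mol for the barrier in electronic energy above the separated molecules at ωB97M-V/def2-TZVP//B3LYP-D3(BJ)/def2-SVP in the gas phase lies 8.1 kcal/mol over the calculated value.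

Now we ask what the same saddle point costs in other kinds of energy. Zero-point energy is the energy that every vibration of a molecule keeps in its lowest state. With it included, we have an 11.2 kcal/mol barrier in electronic energy with zero-point energy above the separated molecules at ωB97M-V/def2-TZVP//B3LYP-D3(BJ)/def2-SVP in the gas phase. Next on the board stands a 10.3 kcal/mol barrier in enthalpy above the separated molecules at ωB97M-V/def2-TZVP//B3LYP-D3(BJ)/def2-SVP in the gas phase. The thermal column then brings a 25.1 kcal/mol barrier in free energy (harmonic, 1 atm) above the separated molecules at ωB97M-V/def2-TZVP//B3LYP-D3(BJ)/def2-SVP in the gas phase. Giving the low modes their own treatment, we write a 25.4 kcal/mol barrier in free energy (low modes after Grimme, 1 atm) above the separated molecules at ωB97M-V/def2-TZVP//B3LYP-D3(BJ)/def2-SVP in the gas phase. The standard state is our last switch, and there we find a 23.2 kcal/mol barrier in free energy (harmonic, 1 M) above the separated molecules at ωB97M-V/def2-TZVP//B3LYP-D3(BJ)/def2-SVP in the gas phase. Beside it we put a 23.5 kcal/mol barrier in free energy (low modes after Grimme, 1 M) above the separated molecules at ωB97M-V/def2-TZVP//B3LYP-D3(BJ)/def2-SVP in the gas phase.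

Now we leave the structures alone and change only the method that prices them. With the saddle point and the minima on both sides kept as optimised at B3LYP-D3(BJ)/def2-SVP, the barrier in electronic energy above the separated molecules in the gas phase comes to 2.4 kcal/mol at B3LYP-D3(BJ)/def2-SVP, 13.3 kcal/mol at B3LYP/6-31G(d), 8.0 kcal/mol at M06-2X/6-311+G(d,p), 7.3 kcal/mol at PBE0-D3(BJ)/def2-TZVP and 9.4 kcal/mol at ωB97M-V/def2-TZVP. We take the shifts one at a time. For the first of them, going from B3LYP-D3(BJ)/def2-SVP to B3LYP/6-31G(d)//B3LYP-D3(BJ)/def2-SVP, in electronic energy in the gas phase, raises the barrier, counted from the separated molecules, by 10.9 kcal/mol. Moving on, going from B3LYP-D3(BJ)/def2-SVP to M06-2X/6-311+G(d,p)//B3LYP-D3(BJ)/def2-SVP, in electronic energy in the gas phase, raises the barrier, counted from the separated molecules, by 5.6 kcal/mol. Our third entry is this: going from B3LYP-D3(BJ)/def2-SVP to PBE0-D3(BJ)/def2-TZVP//B3LYP-D3(BJ)/def2-SVP, in electronic energy in the gas phase, raises the barrier, counted from the separated molecules, by 4.9 kcal/mol.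

Where does the step lead? The calculation ends at a reaction energy of -27.3 kcal/mol in electronic energy between the separate, relaxed molecules of the two sides at ωB97M-V/def2-TZVP//B3LYP-D3(BJ)/def2-SVP in the gas phase. The blind forecast of -25.0 kcal/mol for the reaction energy in electronic energy between the separate, relaxed molecules of the two sides at ωB97M-V/def2-TZVP//B3LYP-D3(BJ)/def2-SVP in the gas phase lies 2.3 kcal/mol over the calculated value. We also note a reaction energy of -19.6 kcal/mol in electronic energy between the minima at the two ends of the path at ωB97M-V/def2-TZVP//B3LYP-D3(BJ)/def2-SVP in the gas phase. Beside it stands a reaction energy of -11.6 kcal/mol in electronic energy between the minima at the two ends of the path at B3LYP-D3(BJ)/def2-SVP in the gas phase.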